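The bonds that have to be made and broken are named by the atom labels of the drawn reaction: `C[C@@H:8](c1c(F)c(F)c(F)c(F)c1F)[OH:3].C[N:9]=[CH2:7]>>C[C:8](c1c(F)c(F)c(F)c(F)c1F)=[O:3].C[NH:9][CH3:7]`. The step drawn here, read from left to right, is an uncatalysed transfer of two hydrogens from an alcohol to an imine. New on the product side are H8-C7 and H3-N9; gone from it are H8-C8 and O3-H3. H8 passes from C8 to C7, and H3 passes from O3 to N9. In the alcohol `C[C@H:8]([OH:3])c1c(F)c(F)c(F)c(F)c1F`, O3 is bonded to C8 and carries H3, and C8 carries H8. C8 also bears a methyl group and a benzene ring, and each of the five ring carbons not bonded to C8 carries a fluorine atom. With these four different neighbours, C8 is a stereocentre, drawn in one defined configuration. The imine `[CH2:7]=[N:9]C` has its double bond between C7 and N9. C7 is a methylene end with two hydrogens of its own, and N9 carries a methyl group and no hydrogen. On the product side, C8-O3 rises to a double bond. The ketone `C[C:8](=[O:3])c1c(F)c(F)c(F)c(F)c1F` has C8 bonded to O3, to the methyl group and to the ring, and C8 is no longer a stereocentre. C7-N9 drops to a single bond. The amine `C[NH:9][CH3:7]` has N9 bonded to the former H3 and to two methyl groups, one of which is C7, with the former H8 as its third hydrogen. One set of geometries, optimised at B3LYP-D3(BJ)/def2-SVP, serves both levels; electronic energies in the gas phase are used throughout; each reaction energy is taken between the separate, relaxed molecules of the two sides. The reaction energy of this step is -9.2 kcal/mol at B3LYP-D3(BJ)/def2-SVP, -6.8 kcal/mol at ωB97M-V/def2-TZVP: a shift of +2.4 kcal/mol. Over 188 counted steps of this class, the median shift is +1.7 kcal/mol, with eight of ten between +0.2 kcal/mol and +2.8 kcal/mol; this step, not one of those counted, lies inside that span. On a further step of the class, add 1.7 kcal/mol to the value at B3LYP-D3(BJ)/def2-SVP, and the result estimates that step's reaction energy at ωB97M-V/def2-TZVP, with a margin of 1.5 kcal/mol (how far that span reaches from its median); that margin is on the change of level alone; in this class the margin exceeds half of the median shift (1.5 kcal/mol against 1.7 kcal/mol): eight of ten counted steps shift the same way, by anything from +0.2 kcal/mol to +2.8 kcal/mol, so the rule gives the direction rather than the size. Applied to this step, the rule turns -9.2 kcal/mol into -7.5 kcal/mol (plus 1.7 kcal/mol); the calculation at ωB97M-V/def2-TZVP has -6.8 kcal/mol, a gap of 0.7 kcal/mol, inside the margin; if the 1.7 kcal/mol is left out, the gap comes to 2.4 kcal/mol.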